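Notes for later, so I can rebuild this one from the drawing. Read the groups straight off the structures: `C[N-:4][N+:6]#[C:9]C(F)(F)F.C/[CH:5]=[CH:1]\CC#N>>C[N:4]1[N:6]=[C:9](C(F)(F)F)[C@@H:1](CC#N)[C@H:5]1C`. In the left partner, N4 carries a methyl group and the formal negative charge. N4 is bonded to N6, which carries the formal positive charge. N6 is triple-bonded to C9, and C9 carries the trifluoromethyl group. In the alkene, C5 carries a methyl group and C1 carries a methylene group that leads on to the cyano group. C1 and C5 share the double bond, and each of them has one hydrogen.

The step drawn here, read from left to right, is a 1,3-dipolar cycloaddition of a nitrile imine to an alkene.

Now the bonds. C9-C1 forms, joining the carbon with the trifluoromethyl group to the carbon with the methylene group. N4-C5 forms, joining the methylated nitrogen to the methylated alkene carbon. C1-C5 drops to a single bond. C9-N6 is drawn triple on the left and double on the right. The product as drawn holds a five-membered ring and no formal charges. Going round that ring, the atoms are N4, N6, C9, C1 and C5. The trifluoromethyl group stays on C9, the methylene group with its cyano group stays on C1, and each methyl group stays on its own atom.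

Two conventions for everything below. Unless something else is named, barriers are counted from the complex of the two partners and given in electronic energy, in the gas phase, at B3LYP-D3(BJ)/def2-SVP. Also, bond orders are Wiberg bond orders in the IAO basis and charges are IAO charges.

The path has a single stage.

Where does the transition state lie? The transition state comes at 34% of the stretch of the path in which the bonds change. At the transition state, look at C9 and C1, then at N4 and C5: the point at 34% of the stretch of the path in which the bonds change has an electronic energy at B3LYP-D3(BJ)/def2-SVP in the gas phase of 8.4 kcal/mol above the complex of the two partners, with 2.37 Å for C9-C1 (bond order 0.23), 2.44 Å for N4-C5 (0.19).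

How high is the climb? The calculation gives a barrier of 8.4 kcal/mol above the complex of the two partners, in electronic energy at B3LYP-D3(BJ)/def2-SVP in the gas phase. Beside it stands a barrier of 11.3 kcal/mol above the complex of the two partners, in electronic energy at ωB97M-V/def2-TZVP//B3LYP-D3(BJ)/def2-SVP in the gas phase.

How far have the two forming bonds come at the transition state? The two forming bonds have made 22% of their change in bond order at the transition state, on average: by that measure (under 40% early, over 60% late) it is early; where it lies on the way, in per cent of the stretch, is another measure.

What do C9-C1 and N4-C5 look like at a point beyond the transition state? The point at 76% of the stretch of the path in which the bonds change has an electronic energy at B3LYP-D3(BJ)/def2-SVP in the gas phase of 16.6 kcal/mol below the complex of the two partners, with 1.79 Å for C9-C1 (bond order 0.83), 1.98 Å for N4-C5 (0.68).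

One caution: at 76% of that stretch the path is not yet at its end: the energy there lies 47.5 kcal/mol above the minimum at the product end of the path. The calculation puts the whole step at a reaction energy that comes to -64.1 kcal/mol between the minima at the two ends of the path, in electronic energy at B3LYP-D3(BJ)/def2-SVP in the gas phase.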